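`O[CH:7]=[O:6].C[C:3](N)=[CH2:5]`

The bonds of this step change in a ring of four reacting atoms at the saddle point, C3, C5, O6 and C7: `O[CH:7]=[O:6].C[C:3](N)=[CH2:5]>>C[C:3]1(N)[CH:7](O)[O:6][CH2:5]1`. In this step a carbon-carbon bond forms, a carbon-oxygen bond forms, a carbon-carbon double bond becomes a single bond and a carbon-oxygen double bond becomes a single bond; the steps of its class, steps that start from two molecules, taken from a public data set and computed anew, all share this pattern of bonds between the same elements. The sorting looks at the changing bonds and at which of them share an atom, at nothing beyond in the molecules; the members hold up to 10 non-hydrogen atoms. One molecule is formic acid, `O[CH:7]=[O:6]`. Its carbon C7 bears one hydrogen and a hydroxy group and carries O6 as its carbonyl oxygen. The other is an enamine, `C[C:3](N)=[CH2:5]`, whose carbon C3 bears a methyl group and an amino group and is double-bonded to the methylene end C5, which bears two hydrogens. The two molecules meet across both double bonds. The carbon C3 pairs with the acid carbon C7, and the methylene end C5 pairs with the carbonyl oxygen O6. C3-C7 forms as a new bond, and it joins two carbons that each carry a heteroatom group, nitrogen on C3 and the hydroxy oxygen on C7. C5-O6 forms as the other new bond, between the methylene carbon and the oxygen. C3-C5 drops to a single bond, and C7-O6 drops to a single bond. The product, `C[C:3]1(N)[CH:7](O)[O:6][CH2:5]1`, is an oxetane, and the ring is what is new in it. C3 is now a quaternary carbon, C7 is a hemiacetal carbon bearing its hydroxy group and the ring oxygen O6, and O6 is an ether oxygen between C5 and C7. The two barriers are taken from the separated molecules; one level serves throughout, B3LYP-D3(BJ)/def2-SVP, for geometries and harmonic frequencies too; free energies are for ideal gases at 1 atm each, 298.15 K; in this class two molecules meet at the saddle point. To reach a free energy of activation the electronic barrier is corrected for zero-point energy, for thermal enthalpy and, through minus the temperature times its change, for entropy. This step's barrier is 65.0 kcal/mol in electronic energy and 78.0 kcal/mol in free energy: a correction of +13.0 kcal/mol. At the saddle point the two partners travel and tumble as one body; the free motion that is lost shows in the entropy term, +13.0 kcal/mol by itself. Over 181 counted steps of the class: a median correction of +13.7 kcal/mol, +12.1 kcal/mol to +15.3 kcal/mol for four in five; this step's correction lies inside that range. The rule to carry over: electronic barrier plus 13.7 kcal/mol gives the barrier in free energy, within 1.6 kcal/mol for at least four in five counted steps. The rule's answer for this step is 78.7 kcal/mol, the calculated barrier 78.0 kcal/mol; they part by 0.7 kcal/mol: inside the margin.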